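What exactly changes between the two sides of this step, and what do its energies come to?

Let us start from the drawing: `Cl[B-:8](Cl)([CH2:2][CH:3]=[CH2:1])[N+:6](C1CC1)=[CH2:7]>>Cl[B:8](Cl)[N:6](C1CC1)[CH2:7][CH2:1][CH:3]=[CH2:2]`. The step drawn here, read from left to right, is a transfer of the allyl group from boron to the imine carbon within the adduct of an allylborane with an imine, over a ring of six, giving an aminoborane.

Boron B8 carries two chlorine atoms and the allyl group, which it holds through the methylene carbon C2, and B8 is also bonded to nitrogen N6. N6 carries a cyclopropyl group and is double-bonded to C7, a methylene carbon. At the other end of the allyl group stands C1, a methylene carbon double-bonded to the central carbon C3. The left side is one molecule, the adduct, with a formal negative charge on B8 and a formal positive charge on N6. The right side is also one molecule, the aminoborane, and it has no formal charges. Its nitrogen N6 bears a four-carbon chain, attached through C7 and running on through C1 and C3 to C2, with the double bond between C3 and C2.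

The new bond is C1-C7, which joins the allyl terminus to the imine carbon. The bond that is lost is C2-B8. Within the allyl group, C3-C2 rises to a double bond and C1-C3 drops to a single bond. N6-C7 also drops to a single bond.

In this class one molecule becomes another; energies, geometries and harmonic frequencies alike come from B3LYP-D3(BJ)/def2-SVP, gas phase; each reaction energy is the difference between the reactant and the product, each at its lowest located minimum: what the product side has, less what the reactant side has; 298.15 K, every species an ideal gas at 1 atm; the entropy term means minus the temperature times the entropy of the product side less that of the reactant side, so lost entropy shows as a plus. This step's reaction energy: -21.8 kcal/mol in electronic energy, -21.2 kcal/mol in free energy; the correction is +0.6 kcal/mol. This correction is made of +1.3 kcal/mol in zero-point energy and thermal enthalpy and -0.7 kcal/mol in the entropy term. Across all classes, over 17,607 computed steps in which one molecule becomes another (none larger than 26 non-hydrogen atoms), the corrections have their median at +0.1 kcal/mol; -1.6 kcal/mol to +3.1 kcal/mol holds four in five; for a step whose class is not counted, that gives the rule by the count of molecules: the electronic reaction energy as it stands, margin 3.0 kcal/mol. Within the class, over 192 counted steps, the correction has its median at +1.5 kcal/mol; +0.5 kcal/mol to +2.6 kcal/mol holds four of five; this step lies inside that range. The reaction energy in free energy of a further step of this class is estimated as its electronic reaction energy plus 1.5 kcal/mol, the margin being 1.1 kcal/mol (how far that range reaches from its median: at least four in five of the counted steps stay within that margin); the two margins come from how far the corrections scatter; the error of the level itself is in neither; the class's margin, 1.1 kcal/mol, is more than half of its median correction's 1.5 kcal/mol: the class's rule tells the sign of the correction rather than its size. On this step the rule by the count of molecules adds nothing: -21.8 kcal/mol against -21.2 kcal/mol computed, 0.6 kcal/mol apart, inside the count's margin of 3.0 kcal/mol. By the class's rule the estimate is -21.8 kcal/mol plus 1.5 kcal/mol, or -20.3 kcal/mol: a gap of 0.9 kcal/mol to the computed -21.2 kcal/mol, inside that rule's margin of 1.1 kcal/mol; on this step the rule by the count of molecules is the closer of the two.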